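`O[CH:8]=[O:4].N/[N:6]=[N:9]/O`

Notes to self. The ring in which the bonds change: N6, C8, O4 and N9, a ring of four reacting atoms at the saddle point. The partners are `O[CH:8]=[O:4]`, where C8 carries a hydroxyl group and a double bond to O4, and `N/[N:6]=[N:9]/O`, where N6 carries an amino group and N9 a hydroxyl group. The whole step is `O[CH:8]=[O:4].N/[N:6]=[N:9]/O>>N[N:6]1[N:9](O)[O:4][CH:8]1O`.

Reading the bonds off the drawings: N6-C8 forms and N9-O4 forms. C8-O4 drops to a single bond, and N9-N6 drops to a single bond too. The product `NN1C(O)ON1O` keeps every substituent on the atom where it started.

Questions to keep open while reading on. How high is the barrier for this step? How does the number differ when the energy is taken at another level on the same set of optimised structures? What does the dispersion term do to it?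

Convention before any energy: barriers are counted from the separated molecules; unless something else is named they are given in electronic energy, in the gas phase, at B3LYP-D3(BJ)/def2-SVP.

For the level of the geometry itself, the calculation finds a barrier in electronic energy above the separated molecules at B3LYP-D3(BJ)/def2-SVP in the gas phase that comes to 75.6 kcal/mol.

Next, the level whose name differs only by the missing dispersion term. Here the result is a barrier in electronic energy above the separated molecules at B3LYP/def2-SVP//B3LYP-D3(BJ)/def2-SVP in the gas phase that comes to 79.4 kcal/mol. On the dispersion term as such: at B3LYP-D3(BJ)/def2-SVP, in electronic energy, the D3(BJ) dispersion term lowers the barrier, counted from the separated molecules, by 3.8 kcal/mol.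

Then the level that differs in both parts of its name. A single point there yields a barrier in electronic energy above the separated molecules at M06-2X/def2-TZVP//B3LYP-D3(BJ)/def2-SVP in the gas phase that comes to 82.3 kcal/mol. As for the shift against the geometry's own level, in electronic energy in the gas phase, the change from B3LYP-D3(BJ)/def2-SVP to M06-2X/def2-TZVP//B3LYP-D3(BJ)/def2-SVP raises the barrier, counted from the separated molecules, by 6.7 kcal/mol.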